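Two bonds have to be made in `O=c1o[cH:8][cH:6][cH:5][cH:9]1.C[C:4](c1ccc(F)cc1)=[CH2:1]>>C[C@@:4]1(c2ccc(F)cc2)[C@H:9]2C(=O)O[C@H:8]([CH:6]=[CH:5]2)[CH2:1]1`: C9-C4 forms, joining a ring carbon of one molecule to the substituted alkene carbon of the other, and C8-C1 forms, joining the other end of the ring's four-carbon stretch to the methylene end of the alkene. As drawn, from left to right, this step is a Diels-Alder reaction of a 2-pyrone with an alkene.

The pyrone, `O=c1o[cH:8][cH:6][cH:5][cH:9]1`, is a six-membered ring of one oxygen and five carbons. The ring oxygen is bonded to the carbonyl carbon and to C8, and the carbonyl carbon is bonded to C9. Between C8 and C9 lie C6 and C5, and each of these four carbons bears one hydrogen. C9 is therefore the reacting carbon next to the carbonyl group, and C8 the reacting carbon next to the ring oxygen. In the drawn structure with localised bonds, the double bonds of this stretch lie between C9 and C5 and between C6 and C8.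

The alkene, `C[C:4](c1ccc(F)cc1)=[CH2:1]`, has its double bond between C4 and C1. C1 is a methylene end with two hydrogens. C4 bears a methyl group and a phenyl ring with fluorine in the para position, and it carries no hydrogen.

Three drawn double bonds give way. C4-C1 drops to a single bond. C9-C5 drops to a single bond, and C6-C8 drops to a single bond. In the same step C5-C6 rises to a double bond.

The product, `C[C@:4]1(c2ccc(F)cc2)[CH2:1][C@H:8]2[CH:6]=[CH:5][C@@H:9]1C(=O)O2`, holds a new six-membered carbocycle of C9, C4, C1, C8, C6 and C5, and the ester link from C9 to C8 spans it, so the skeleton is bicyclic. C9 and C8 are bridgeheads, each with one hydrogen. C4 is a quaternary stereocentre bearing the methyl group and the fluorophenyl ring.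

B3LYP-D3(BJ)/def2-SVP for energies, geometries and harmonic frequencies alike, ideal gases at 298.15 K and 1 atm each; in this class two molecules meet at the saddle point, and barriers count from the separated molecules. A Gibbs free energy of activation adds to the electronic barrier the changes in zero-point energy, thermal enthalpy and, times minus the temperature, entropy. In electronic energy 13.6 kcal/mol, in free energy 28.7 kcal/mol: this reaction's correction comes to +15.1 kcal/mol. Two molecules become one unit at the saddle point, so free motion turns into vibration: the entropy term alone comes to +14.3 kcal/mol. In the 34 reactions counted for this class the median correction is +15.5 kcal/mol, four in five from +14.8 kcal/mol to +16.1 kcal/mol; here it lies inside that range. For a further reaction of the class: its electronic barrier plus 15.5 kcal/mol, margin 0.7 kcal/mol: enough in at least four of five counted reactions. Here: 13.6 kcal/mol plus 15.5 kcal/mol makes 29.1 kcal/mol, against 28.7 kcal/mol computed: 0.4 kcal/mol apart, inside the margin.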